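The groups on and next to the reacting atoms can be read directly off the reaction as drawn, `C1CC1[CH2:8][OH:6].C[C:3](C(F)(F)F)=[O:2]>>C1CC1[CH:8]=[O:6].C[C@H:3](C(F)(F)F)[OH:2]`. The step drawn here, read from left to right, is an uncatalysed transfer of two hydrogens from an alcohol to a carbonyl group.

The alcohol `[OH:6][CH2:8]C1CC1` carries its hydroxyl group on a methylene carbon, and that carbon is attached to a cyclopropane ring of three carbons. In the labelled drawing the methylene carbon is C8. It bears O6, a carbon of the ring, H8 and another hydrogen, while O6 bears H6. The second molecule, `C[C:3](=[O:2])C(F)(F)F`, is a ketone. Its carbonyl carbon C3 is double-bonded to O2 and bears a methyl group and a trifluoromethyl group. Neither C3 nor O2 bears a hydrogen as drawn.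

Two bonds form and two break. On the carbon side, H8-C8 breaks and H8-C3 forms. On the oxygen side, O6-H6 breaks and H6-O2 forms. C8-O6 rises to a double bond, and C3-O2 drops to a single bond. The drawing places all of these changes in the same step and gives no sequence among them. The bonds of the cyclopropane ring, the unnamed hydrogen on C8, the methyl group and the trifluoromethyl group stand unchanged on both sides.

What is new on the right is a carbonyl group in the aldehyde `[O:6]=[CH:8]C1CC1`, where C8 now bears O6 as a double bond, and a secondary alcohol in `C[C@@H:3]([OH:2])C(F)(F)F`, where C3 now bears the former H8 and O2 bears the former H6. C3 is a stereocentre in that product: its four substituents are different, and the drawing gives it one configuration.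

Both barriers count from the separated molecules, at B3LYP-D3(BJ)/def2-SVP, with geometries and harmonic frequencies of that level, as ideal gases at 298.15 K and 1 atm each; in this class two molecules meet at the saddle point. A Gibbs free energy of activation adds to the electronic barrier the changes in zero-point energy, thermal enthalpy and, times minus the temperature, entropy. This reaction's barrier: 15.7 kcal/mol in electronic energy, 26.1 kcal/mol in free energy; the correction is +10.4 kcal/mol. Two molecules become one unit at the saddle point, so free motion turns into vibration: the entropy term alone comes to +14.0 kcal/mol. Over 91 counted reactions of the class: a median of +9.7 kcal/mol, +8.9 kcal/mol to +10.4 kcal/mol for four in five; here it lies at the upper end of that range. Adding 9.7 kcal/mol to the electronic barrier of each of these reactions gave the one in free energy to within 0.8 kcal/mol in at least four cases in five: the margin to keep. This reaction's own sum, 25.4 kcal/mol, misses the computed 26.1 kcal/mol by 0.7 kcal/mol: inside the margin. B3LYP-D3(BJ)/def2-SVP puts this step's electronic barrier too low: on the same geometries ωB97M-V/def2-TZVP gives 25.5 kcal/mol.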